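Frontier orbital energies open the reading of this step, `Cl[C:7]#[N+:9][O-:3].C/[N:2]=[CH:6]/c1cccc(OC(F)(F)F)c1>>C[N:2]1[C:7](Cl)=[N:9][O:3][C@@H:6]1c1cccc(OC(F)(F)F)c1`. Here, partner A is `[O-:3][N+:9]#[C:7]Cl`, which bears O3, C7 and N9, and partner B is `C/[N:2]=[CH:6]/c1cccc(OC(F)(F)F)c1`, which bears N2 and C6. Partner A has the HOMO of partner A at -7.2 eV at B3LYP-D3(BJ)/def2-SVP and the LUMO of partner A at -0.6 eV at B3LYP-D3(BJ)/def2-SVP. Partner B has the HOMO of partner B at -6.9 eV at B3LYP-D3(BJ)/def2-SVP and the LUMO of partner B at -1.6 eV at B3LYP-D3(BJ)/def2-SVP. Across the two molecules, a filled orbital of one can meet the empty orbital of the other in two ways, and the question is which pairing has the narrower gap. The gap from the HOMO of partner A to the LUMO of partner B at B3LYP-D3(BJ)/def2-SVP, 5.6 eV, is smaller than the gap from the HOMO of partner B to the LUMO of partner A at B3LYP-D3(BJ)/def2-SVP, 6.2 eV.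

As drawn, from left to right, this step is a 1,3-dipolar cycloaddition of a nitrile oxide to an imine.

The drawn structures show what has to change. In partner A, C7 carries chlorine and is triply bonded to N9, and N9 is bonded to O3, with a formal positive charge on N9 and a formal negative charge on O3. In partner B, N2 carries a methyl group and is doubly bonded to C6, and C6 carries a hydrogen and an aryl ring with a trifluoromethoxy group in the meta position. Two bonds form, C7-N2 and O3-C6, and they close a ring of five atoms: N2, C7, N9, O3 and C6. N2-C6 drops to a single bond. C7-N9, drawn triple in partner A, is drawn double in the product. O3-N9 is drawn single on both sides.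

How long are the two new bonds at the saddle point? The optimised structure has C7-N2 at 2.06 Å and O3-C6 at 2.57 Å at the transition state. In the product, the same two bonds reach C7-N2 measuring 1.38 Å at the product end of the path and O3-C6 measuring 1.43 Å.

How far has each bond come? Charges are IAO charges and bond orders are Wiberg bond orders in the IAO basis, at B3LYP-D3(BJ)/def2-SVP. The two new bonds show C7-N2 with a bond order of 0.29 at the transition state and O3-C6 with a bond order of 0.12. The three existing bonds show C7-N9 with a bond order of 2.05, N2-C6 with a bond order of 1.69 and O3-N9 with a bond order of 1.38. In terms of progress, C7-N2 has made 26% of its change in bond order, and O3-C6 has made 13% of its change in bond order.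

Where on the path does this structure lie? On average the two forming bonds stand at 19% of their change in bond order, and this is an early transition state.

Which partner gives up charge on the way there? In the calculation, partner B has given up 0.09 e of charge at the transition state, and partner A has taken up 0.09 e of charge at the transition state.

Energies come next, and the level is PBE0-D3(BJ)/def2-TZVP//B3LYP-D3(BJ)/def2-SVP in the gas phase, the energies are given in electronic energy and a barrier is counted from the separated molecules, unless something else is named. What does it cost to bend each partner into shape? The electronic distortion energy of partner B at B3LYP-D3(BJ)/def2-SVP in the gas phase, 1.9 kcal/mol, is smaller than that of partner A, 13.5 kcal/mol. Against that cost stands an electronic interaction energy of -14.0 kcal/mol between the two distorted partners at the transition state at B3LYP-D3(BJ)/def2-SVP in the gas phase.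

How high is the climb? In the calculation, keeping the structures of the saddle point and of the minima on both sides as B3LYP-D3(BJ)/def2-SVP gave them, the barrier in electronic energy above the separated molecules in the gas phase is 4.1 kcal/mol at B3LYP-D3(BJ)/def2-TZVP, 5.5 kcal/mol at M06-2X/6-311+G(d,p) and 4.9 kcal/mol at PBE0-D3(BJ)/def2-TZVP.

Where does the step end? The computed step closes with a -49.2 kcal/mol reaction energy between the separate, relaxed molecules of the two sides, in electronic energy at PBE0-D3(BJ)/def2-TZVP//B3LYP-D3(BJ)/def2-SVP in the gas phase.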